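Take the reaction as drawn, `C[Si](C)(C)[C:6](=[CH2:9])[CH2:7][Se@@:8](C)=[O:5]>>C[Si](C)(C)[C:6]([CH2:9][O:5][Se:8]C)=[CH2:7]`, and look at what sits at the reacting atoms: you find a trimethylsilyl group on C6 and a methyl group on Se8.

As drawn, from left to right, this step is a [2,3]-sigmatropic rearrangement of an allylic sulfoxide or selenoxide (the Mislow-Evans type).

What is the molecule on the left? It is an allylic selenoxide: Se8 carries O5 by a double bond and is joined to the methylene carbon C7, which is bonded to C6, and C6 has a double bond to the terminal methylene carbon C9. Se8 is marked as a stereocentre there. And the molecule on the right? It is an allylic selenenate ester, with O5 between C9 and Se8, and with C7 as the terminal methylene carbon of the double bond on C6. Bonded only to O5 and its methyl group, Se8 is no stereocentre on this side. Which bonds are new, and which are gone? C9-O5 forms and C7-Se8 breaks. C6-C7 rises to a double bond, C9-C6 drops to a single bond, and Se8-O5 drops to a single bond. The transition state has a ring of five atoms: C9, C6, C7, Se8 and O5.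

The comparison is of electronic energies in the gas phase; one set of geometries, optimised at B3LYP-D3(BJ)/def2-SVP, serves both levels; a reaction energy is the difference between the reactant and the product, each at its lowest located minimum. From B3LYP-D3(BJ)/def2-SVP to ωB97M-V/def2-TZVP this step's reaction energy goes from -15.0 kcal/mol to -12.8 kcal/mol: a shift of +2.2 kcal/mol. In this class, with 139 steps counted, the median shift is +8.8 kcal/mol, with eight of ten between +2.1 kcal/mol and +10.7 kcal/mol; among those counted, this step lies inside that span. As to a further step of the class, add 8.8 kcal/mol to the value at B3LYP-D3(BJ)/def2-SVP, and the result estimates that step's reaction energy at ωB97M-V/def2-TZVP, give or take 6.7 kcal/mol (how far that span reaches from its median); it is the shift's spread that the margin measures: how near either level comes to the true value is another matter. This step by the rule: -15.0 kcal/mol plus 8.8 kcal/mol comes to -6.2 kcal/mol, against -12.8 kcal/mol at ωB97M-V/def2-TZVP; the two values lie 6.6 kcal/mol apart, inside the margin.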